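`N#[C:8][CH2:2][C:9](N)=[O:6]`

The bonds change in a ring of four reacting atoms at the saddle point, C2, C8, O6 and C9, and the step as drawn is `N#[C:8][CH2:2][C:9](N)=[O:6]>>N#[C:8][O:6][C:9](N)=[CH2:2]`. A carbon-oxygen bond forms, a carbon-carbon bond breaks, a carbon-carbon single bond becomes a double bond and a carbon-oxygen double bond becomes a single bond: this step and the other members of its class, steps that start from one molecule, taken from two public data sets and computed anew, share this pattern of bonds. The sorting looks at the changing bonds and at which of them share an atom, at nothing beyond in the molecule; the members hold up to 10 non-hydrogen atoms.

The reactant `N#[C:8][CH2:2][C:9](N)=[O:6]` is cyanoacetamide, a primary amide: an open chain of three carbons with a cyano group at one end and an amide group at the other. Its middle carbon, C2, is a methylene group with two hydrogens, bonded to C8 and to C9. C8 is the cyano carbon, triple-bonded to its nitrogen. C9 is the carbonyl carbon, which bears an amino group and the double bond to O6. O6 has no hydrogen, and C9 is its only neighbour. C8 and O6 share no bond in the reactant; the path between them runs through C2 and C9. Neither structure carries a formal charge, and the two are isomers. In the step, the cyano carbon C8 changes partner: the O6-C8 bond forms and the C2-C8 bond breaks. C9-O6 drops to a single bond and C9-C2 rises to a double bond. The product `[CH2:2]=[C:9](N)[O:6][C:8]#N` is a cyanate: O6 now bears the cyano group, and C2 is now a terminal methylene end on C9.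

The two barriers told here count from the minimum at the reactant end of the path; in this class one molecule passes through the saddle point; all at B3LYP-D3(BJ)/def2-SVP, geometries and harmonic frequencies too, as an ideal gas at 298.15 K and 1 atm. Zero-point energy, thermal enthalpy and entropy all change on the way up; the first two changes, and minus the temperature times the third, make the electronic barrier a free energy of activation. This step's barrier is 81.5 kcal/mol in electronic energy and 82.3 kcal/mol in free energy: a correction of +0.8 kcal/mol. Counted over 244 of the class's steps, the correction has a median of -1.8 kcal/mol; the middle four fifths reach from -3.2 kcal/mol to -0.4 kcal/mol; the step told here lies over that range. Taking 1.8 kcal/mol off the electronic barrier of each of these steps gave the one in free energy to within 1.4 kcal/mol in at least four cases in five: the margin to keep. 81.5 kcal/mol less 1.8 kcal/mol leaves 79.7 kcal/mol; computed: 82.3 kcal/mol; the gap, 2.6 kcal/mol, lies outside the margin.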